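Start with what hangs on the reacting atoms in `CC(=O)[N-:7][N+:4](C)=[CH2:5].C[CH:3]=[CH2:2]>>CC(=O)[N:7]1[N:4](C)[CH2:5][C@@H:3](C)[CH2:2]1`.

The step drawn here, read from left to right, is a 1,3-dipolar cycloaddition of an azomethine imine to an alkene.

The first partner, `[CH2:5]=[N+:4](C)[N-:7]C(C)=O`, has a three-atom chain of N7, N4 and C5. N7 carries an acetyl group and the formal negative charge. N4 carries a methyl group and the formal positive charge, and a double bond joins it to C5, a methylene end with two hydrogens. The second partner is propene, `[CH2:2]=[CH:3]C`: C3 bears a methyl group and one hydrogen, and C2, on the other end of the double bond, bears two hydrogens. Two bonds form in the step: C5-C3 joins the methylene end of the chain to the methyl-bearing alkene carbon, and N7-C2 joins the acetyl-bearing nitrogen to the alkene's methylene end. C5-N4 drops to a single bond, and C3-C2 drops to a single bond. The product, `CC(=O)[N:7]1[CH2:2][C@H:3](C)[CH2:5][N:4]1C`, is a five-membered ring with two neighbouring nitrogens and no formal charges. Its C3 is a stereocentre, drawn with a defined configuration.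

Each barrier stands above the separated molecules; a solvent model enters by single points alone, on the geometries optimised in the gas phase; all barriers rest on electronic energies from B3LYP-D3(BJ)/def2-SVP. In a conductor-like polarizable continuum model of acetonitrile this step's barrier is 9.6 kcal/mol; in the SMD (solvation model based on density) continuum model of acetonitrile it is 9.0 kcal/mol; that makes a shift of -0.6 kcal/mol. Taking the 247 counted steps of the class together, the shifts centre on a median of -0.7 kcal/mol, with eight of ten inside -1.2 kcal/mol to -0.4 kcal/mol; this step belongs to those counted and lies within that span. Should a further step of the class come up, its barrier in the conductor-like model of acetonitrile less 0.7 kcal/mol stands for the one in the SMD model of acetonitrile; the margin that goes with the estimate is 0.5 kcal/mol, the farthest that the span runs from its median; the margin is on the shift alone, not on how true either model is; the margin of this class is larger than half of its median shift (0.5 kcal/mol against 0.7 kcal/mol): in eight of ten counted steps the barrier shifts the same way, by -1.2 kcal/mol at one end and -0.4 kcal/mol at the other. For the step at hand, 9.6 kcal/mol less 0.7 kcal/mol gives 8.9 kcal/mol; in the SMD model of acetonitrile the calculation finds 9.0 kcal/mol; the gap, 0.1 kcal/mol, lies inside the margin; the barrier in the conductor-like model of acetonitrile, left as it is, lies 0.6 kcal/mol from the value computed in the SMD model of acetonitrile.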